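The nitrile sulfide `c1ccc([C:6]#[N+:8][S-:7])cc1` carries a phenyl group on C6, and N8 links C6 to the terminal sulfur S7. N8 bears a formal positive charge and S7 a formal negative one. Its partner `N#CC[CH:4]=[CH2:3]` has a cyanomethyl group on C4, while C3 is a bare methylene end. The step as drawn is `c1ccc([C:6]#[N+:8][S-:7])cc1.N#CC[CH:4]=[CH2:3]>>N#CC[C@@H:4]1[C:6](c2ccccc2)=[N:8][S:7][CH2:3]1`. Two bonds form, C6-C4 and S7-C3, closing a five-membered ring of C3, C4, C6, N8 and S7. C4-C3 drops to a single bond, and C6-N8, drawn triple on the left, is drawn double on the right. The step drawn here, read from left to right, is a 1,3-dipolar cycloaddition of a nitrile sulfide to an alkene.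

The forecaster reasoned that the barrier would be set by the high energy of a weakly stabilized dipole. It thought the cyano group one methylene away from C4 would do little to the barrier. The forecaster judged that the cyanomethyl branch would stand near the phenyl ring and add some cost. For the reaction energy the forecaster reasoned that the charge-separated dipole would give up its energy on becoming a neutral imine-type unit. It expected a carbon-sulfur bond to return less than a carbon-oxygen bond would.

A word on the numbers: unless the sentence names something else, read every energy as electronic energy at ωB97M-V/def2-TZVP on geometries from B3LYP-D3(BJ)/def2-SVP in the gas phase and every barrier as measured from the separated molecules. The saddle point stands at a 9.3 kcal/mol barrier in electronic energy above the separated molecules at ωB97M-V/def2-TZVP//B3LYP-D3(BJ)/def2-SVP in the gas phase. The blind forecast of 11.0 kcal/mol for the barrier in electronic energy above the separated molecules at ωB97M-V/def2-TZVP//B3LYP-D3(BJ)/def2-SVP in the gas phase proved 1.7 kcal/mol too high, which counts as a hit.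

A second starting point is the minimum that the two partners form at the reactant end of the path. The same saddle point also stands at a 15.7 kcal/mol barrier in electronic energy above the complex of the two partners at ωB97M-V/def2-TZVP//B3LYP-D3(BJ)/def2-SVP in the gas phase. Counted from the complex of the two partners the barrier in electronic energy at B3LYP-D3(BJ)/def2-SVP in the gas phase is 8.2 kcal/mol higher than counted from the separated molecules. The depth of the complex is no sharp number here: in a double-zeta basis close partners borrow each other's basis functions, and that lowers both the complex and the transition state by a few kcal/mol against the separated molecules.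

The next variable is the level of theory, with the geometries kept. The barrier in electronic energy above the separated molecules in the gas phase, always with the saddle point and the minima on both sides as optimised at B3LYP-D3(BJ)/def2-SVP, comes to 5.0 kcal/mol at B3LYP-D3(BJ)/def2-SVP, 5.1 kcal/mol at B3LYP-D3(BJ)/6-31G(d), 7.7 kcal/mol at B3LYP-D3(BJ)/def2-TZVP, 6.4 kcal/mol at PBE0-D3(BJ)/def2-TZVP and 9.3 kcal/mol at ωB97M-V/def2-TZVP. Each shift is then taken against the level that supplied the geometries. Beginning with the basis, set against B3LYP-D3(BJ)/def2-SVP, B3LYP-D3(BJ)/6-31G(d)//B3LYP-D3(BJ)/def2-SVP moves the barrier, counted from the separated molecules, by 0.1 kcal/mol: the two values count as about the same; both barriers are in electronic energy in the gas phase. Next, set against B3LYP-D3(BJ)/def2-SVP, B3LYP-D3(BJ)/def2-TZVP//B3LYP-D3(BJ)/def2-SVP raises the barrier, counted from the separated molecules, by 2.7 kcal/mol; both barriers are in electronic energy in the gas phase. A change of functional enters as well: set against B3LYP-D3(BJ)/def2-SVP, PBE0-D3(BJ)/def2-TZVP//B3LYP-D3(BJ)/def2-SVP raises the barrier, counted from the separated molecules, by 1.4 kcal/mol; both barriers are in electronic energy in the gas phase.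

Continuum solvent models come last. At B3LYP-D3(BJ)/def2-SVP, in electronic energy, a conductor-like polarizable continuum model of acetonitrile in place of the gas phase raises the barrier, counted from the separated molecules, by 2.5 kcal/mol, and at B3LYP-D3(BJ)/def2-SVP, in electronic energy, the SMD (solvation model based on density) continuum model of acetonitrile in place of the gas phase raises the barrier, counted from the separated molecules, by 3.0 kcal/mol. Likewise, at B3LYP-D3(BJ)/def2-SVP, in electronic energy, a conductor-like polarizable continuum model of toluene in place of the gas phase raises the barrier, counted from the separated molecules, by 1.3 kcal/mol, and at B3LYP-D3(BJ)/def2-SVP, in electronic energy, the SMD (solvation model based on density) continuum model of toluene in place of the gas phase raises the barrier, counted from the separated molecules, by 2.8 kcal/mol.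

The path leads to the closed ring. The step shows a -34.3 kcal/mol reaction energy in electronic energy between the minima at the two ends of the path at B3LYP-D3(BJ)/def2-SVP in the gas phase. The path ends with a -43.0 kcal/mol reaction energy in electronic energy between the minima at the two ends of the path at ωB97M-V/def2-TZVP//B3LYP-D3(BJ)/def2-SVP in the gas phase. The step also has a -52.1 kcal/mol reaction energy in electronic energy between the separate, relaxed molecules of the two sides at ωB97M-V/def2-TZVP//B3LYP-D3(BJ)/def2-SVP in the gas phase. The blind forecast of -44.0 kcal/mol for the reaction energy in electronic energy between the separate, relaxed molecules of the two sides at ωB97M-V/def2-TZVP//B3LYP-D3(BJ)/def2-SVP in the gas phase proved 8.1 kcal/mol too high.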